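`FC(F)(F)C(F)(F)[C:5](CCC/[CH:7]=[CH:6]/[CH:4]=[CH2:1])=[CH2:8]`

How high is the barrier of this ring closure, when one and the same saddle point can be quoted with several different numbers?

Let us begin with the bonds. The two to be made are C1-C8 and C7-C5, in the step drawn as `FC(F)(F)C(F)(F)[C:5](CCC/[CH:7]=[CH:6]/[CH:4]=[CH2:1])=[CH2:8]>>FC(F)(F)C(F)(F)[C@@:5]12CCC[C@@H:7]1[CH:6]=[CH:4][CH2:1][CH2:8]2`. C1-C4, C6-C7 and C8-C5 each drop to a single bond, and C4-C6 rises to a double bond. Look at how the atoms are linked. The four carbons C7, C6, C4 and C1 form one conjugated run, and C5 and C8 are joined by a double bond. C5 carries the pentafluoroethyl group, and a chain of three methylene groups ties C5 to C7. The product has a six-membered ring fused to a five-membered ring. At the saddle point the ring fusion is cis. As drawn, from left to right, this step is an intramolecular Diels-Alder reaction.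

Now your question splits in two. Which kind of energy does a quoted barrier belong to? And from which point on the path is it counted?

We need a convention to start from: unless something else is named, an energy here is an electronic energy at ωB97M-V/def2-TZVP on geometries from B3LYP-D3(BJ)/def2-SVP in the gas phase, and a barrier is counted from the reactant at its lowest located minimum. The bare electronic count comes to a barrier of 27.0 kcal/mol in electronic energy above the reactant at its lowest located minimum at ωB97M-V/def2-TZVP//B3LYP-D3(BJ)/def2-SVP in the gas phase.

Now walk through the kinds of energy one at a time. With zero-point energy in the count, the saddle point stands at a barrier of 27.7 kcal/mol in electronic energy with zero-point energy above the reactant at its lowest located minimum at ωB97M-V/def2-TZVP//B3LYP-D3(BJ)/def2-SVP in the gas phase. Seen as a shift, going from electronic energy to electronic energy with zero-point energy at B3LYP-D3(BJ)/def2-SVP in the gas phase moves the barrier, counted from the reactant at its lowest located minimum, by 0.6 kcal/mol, which counts as about the same.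

The enthalpy of activation is the heat content of the saddle point minus the heat content of the reactant, with vibrational and thermal energy counted in both. For this step the calculation has a barrier of 26.4 kcal/mol in enthalpy above the reactant at its lowest located minimum at ωB97M-V/def2-TZVP//B3LYP-D3(BJ)/def2-SVP in the gas phase.

Free energy is the next kind, and in the harmonic treatment the climb comes out as a barrier of 30.5 kcal/mol in free energy (harmonic, 1 atm) above the reactant at its lowest located minimum at ωB97M-V/def2-TZVP//B3LYP-D3(BJ)/def2-SVP in the gas phase. As a shift, going from electronic energy to free energy (harmonic, 1 atm) at B3LYP-D3(BJ)/def2-SVP in the gas phase raises the barrier, counted from the reactant at its lowest located minimum, by 3.4 kcal/mol.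

What about the treatment of the low modes? Handled the other way, they give a barrier of 29.5 kcal/mol in free energy (low modes after Grimme, 1 atm) above the reactant at its lowest located minimum at ωB97M-V/def2-TZVP//B3LYP-D3(BJ)/def2-SVP in the gas phase. The matching shift is this: going from electronic energy to free energy (low modes after Grimme, 1 atm) at B3LYP-D3(BJ)/def2-SVP in the gas phase raises the barrier, counted from the reactant at its lowest located minimum, by 2.4 kcal/mol.

The standard state is the last choice among the kinds. Under the other standard state, the harmonic treatment comes to a barrier of 30.5 kcal/mol in free energy (harmonic, 1 M) above the reactant at its lowest located minimum at ωB97M-V/def2-TZVP//B3LYP-D3(BJ)/def2-SVP in the gas phase. The low-mode treatment under that state comes to a barrier of 29.5 kcal/mol in free energy (low modes after Grimme, 1 M) above the reactant at its lowest located minimum at ωB97M-V/def2-TZVP//B3LYP-D3(BJ)/def2-SVP in the gas phase.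

Then the second question, the starting point. Up to here each count began at the reactant's lowest minimum. The minimum at the reactant end of the path is a starting point of its own. Counted from there, the climb comes out as a barrier of 22.9 kcal/mol in electronic energy above the minimum at the reactant end of the path at ωB97M-V/def2-TZVP//B3LYP-D3(BJ)/def2-SVP in the gas phase.

Where does the step lead? It ends at `FC(F)(F)C(F)(F)[C@]12CCC=C[C@H]1CCC2`. The step has a -38.5 kcal/mol reaction energy in electronic energy between the minima at the two ends of the path at B3LYP-D3(BJ)/def2-SVP in the gas phase. The calculation finds a -42.6 kcal/mol reaction energy in electronic energy between the minima at the two ends of the path at ωB97M-V/def2-TZVP//B3LYP-D3(BJ)/def2-SVP in the gas phase.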